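On seeing the two structures, the forecaster thought of a four-centre addition in which two double bonds close a small ring in a single event. The forecaster reasoned that an addition of this kind is electronically disfavoured, and it reasoned that only a strong polar bias could bring the cost down. In the forecaster's view the polarity of the two molecules would work against the required pairing. The forecaster argued that the alkene carbon remote from the amino group should be the nucleophilic one, while the carbon carrying the nitrogen should be the one inclined to turn positive. The forecaster judged that each new bond would therefore join two atoms of like character, so that a charged shortcut should be closed. The forecaster also assumed that the amino and hydroxyl groups on the carbonyl carbon would feed electron density into the carbonyl and would make it a reluctant electrophile. From all this the forecaster expected a costly climb. Both new bonds were expected to be made in a tight arrangement, with the carbon-carbon contact expected to be the longer of the two. The forecaster thought that the product would not lie much under the reactants, and it concluded that the saddle point should sit midway between the two ends.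

Now the structures themselves. The reaction is `N[C:1](O)=[O:4].C/[CH:7]=[CH:6]\N>>C[CH:7]1[O:4][C:1](N)(O)[CH:6]1N`, and partner A is `C/[CH:7]=[CH:6]\N`, which bears C6 and C7, and partner B is `N[C:1](=[O:4])O`, which bears C1 and O4. C6-C1 forms and C7-O4 forms, which gives the ring of the product `C[CH:7]1[O:4][C:1](N)(O)[CH:6]1N`. In that product C1 still carries its amino and hydroxyl groups, C6 its amino group and C7 its methyl group. At the saddle point the reacting atoms make a ring of four atoms, and the path has a single stage.

What does the geometry look like at the top? The optimised saddle point has C6-C1 at 2.07 Å at the transition state, against C6-C1 at 1.56 Å at the product end of the path. On this carbon-carbon contact, the blind forecast of 2.10 Å for C6-C1 at the transition state is 0.03 Å longer than the calculated value and counts as a hit. The carbon-oxygen contact comes next: the same structure shows C7-O4 at 1.88 Å, and the ring ends with C7-O4 at 1.45 Å at the product end of the path. The blind forecast of 1.95 Å for C7-O4 at the transition state is 0.07 Å longer than the calculated value and counts as a hit. The motion across the top belongs to a single imaginary frequency of 988i cm-1.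

How far along is the bonding at that point? A word on terms: by bond order is meant the Wiberg bond order in the IAO basis, by charge the IAO charge, at B3LYP-D3(BJ)/def2-SVP. In the calculation the bond order of C6-C1 at the transition state, 0.36, and that of C7-O4, 0.39, are about the same. The two bonds that were double in the starting molecules stand at a C6-C7 bond order of 1.22 at the transition state and a C1-O4 bond order of 1.15. On average the two forming bonds stand at 41% of their change in bond order. Regarding where the saddle point sits along the path, the blind forecast that the transition state would be central holds: the transition state is central.

The charges can be followed atom by atom. C6 carries -0.04 e on C6 at the reactant end of the path and -0.25 e on C6 at the transition state. C7 carries -0.20 e on C7 at the reactant end of the path and 0.10 e on C7 at the transition state. Between the two molecules as wholes, partner A has given up 0.05 e of charge at the transition state.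

That leaves the cost. For what comes now, energies are given in electronic energy at ωB97M-V/def2-TZVP//B3LYP-D3(BJ)/def2-SVP in the gas phase, unless something else is named, and a barrier is counted from the complex of the two partners. The ring closure comes with a 20.9 kcal/mol reaction energy in electronic energy between the minima at the two ends of the path at ωB97M-V/def2-TZVP//B3LYP-D3(BJ)/def2-SVP in the gas phase. A look at where the energy goes: the 18.4 kcal/mol of electronic energy to distort partner A, the 24.3 kcal/mol of electronic energy to distort partner B and the electronic interaction energy of 20.8 kcal/mol between them add up to the barrier of 63.5 kcal/mol in electronic energy above the separated molecules at B3LYP-D3(BJ)/def2-SVP in the gas phase. For the height of the climb itself, the computed result is a barrier of 71.1 kcal/mol in electronic energy above the complex of the two partners at ωB97M-V/def2-TZVP//B3LYP-D3(BJ)/def2-SVP in the gas phase. Set against that number, the blind forecast of 50.0 kcal/mol for the barrier in electronic energy above the complex of the two partners at ωB97M-V/def2-TZVP//B3LYP-D3(BJ)/def2-SVP in the gas phase lies 21.1 kcal/mol under the calculated value.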